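`C=C(C)C(N)[C:8](O)=[O:2].[H][H]`

Both reactions add a hydrogen molecule to the carbon-oxygen double bond of a carboxylic acid. The reacting carbon C8 carries a hydroxyl group, the doubly bonded O2 and one carbon substituent, and that substituent is the only thing changed. In the first member, `C=C(C)C(N)[C:8](=[O:2])O`, the carbon next to C8 is saturated: it bears the amino group, one hydrogen and an isopropenyl unit. In the second, `C/C=C(\N)[C:8](=[O:2])O`, the carbon next to C8 bears the amino group and is itself one end of a carbon-carbon double bond. The change sits next to a reacting atom, not on it.

The bookkeeping of the step is the same for both, written here for the first member: `C=C(C)C(N)[C:8](O)=[O:2].[H][H]>>C=C(C)C(N)[CH:8](O)[OH:2]`. C8-Ha forms, O2-Hb forms and Hb-Ha breaks. C8-O2 drops to a single bond. At the saddle point the reacting atoms make a ring of four atoms.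

The forecaster reasoned that the barrier would depend on how readily C8 accepts Ha and on what stabilisation the acid gives up as C8 becomes tetrahedral. With a saturated neighbour, the forecaster thought the amino group and the alkene would touch the carbonyl group only weakly, and that nothing important would be given up. With the alkene directly attached, the forecaster mistakenly pictured the nitrogen lone pair feeding through the double bond into the carbonyl group (the nitrogen and C8 sit on the same alkene carbon, so the lone pair feeds the far alkene carbon instead), and from this it reasoned that C8 would want Ha less. It also expected this supposed conjugation to stabilise the reactant and to be unavailable at the transition state. The forecaster therefore expected the 1-amino-2-methylallyl member to have the lower barrier, by a moderate margin.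

A word on conventions: energies are given in electronic energy at B3LYP-D3/TZVP in the gas phase, unless something else is named, and a barrier is counted from the separate reactants, each as the data set optimised it on its own. The energies are the RGD1 data set's own, at B3LYP-D3/TZVP; the set assigned each saddle point to its reaction with a trained classifier and reports no path followed from any of them at a DFT level; bond orders and charges are ours, at B3LYP-D3(BJ)/def2-SVP on the data set's geometries. On the ranking of the two members, the blind forecast that the 1-amino-2-methylallyl member would have the lower barrier holds: the barrier in electronic energy at B3LYP-D3/TZVP in the gas phase (above the separate reactants, each as the data set optimised it on its own) for the 1-amino-2-methylallyl member, 71.3 kcal/mol, is lower than that for the 1-aminoprop-1-enyl member, 73.9 kcal/mol. As for the size of the difference, the blind forecast of 4.0 kcal/mol for the gap by which the 1-amino-2-methylallyl member would lie below the other, both barriers taken in electronic energy at B3LYP-D3/TZVP in the gas phase (above the separate reactants, each as the data set optimised it on its own), came out 1.4 kcal/mol too large, which counts as a hit. Stated directly, the barrier in electronic energy at B3LYP-D3/TZVP in the gas phase (above the separate reactants, each as the data set optimised it on its own) of the 1-amino-2-methylallyl member lies 2.6 kcal/mol below that of the 1-aminoprop-1-enyl member.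

Now the two saddle points, with one definition: by bond order is meant the Wiberg bond order in the IAO basis, at B3LYP-D3(BJ)/def2-SVP on the data set's geometries. The changed group stands next to C8. The bond to ask about at once is C8-Ha, and here C8-Ha at the transition state of the 1-amino-2-methylallyl member, 1.59 Å, is shorter than that bond at the transition state of the 1-aminoprop-1-enyl member, 1.66 Å. The full set of distances for the first member is C8-Ha at 1.59 Å and O2-Hb at 1.27 Å and Hb-Ha at 1.06 Å at the transition state of the 1-amino-2-methylallyl member. In it, at the transition state of the 1-amino-2-methylallyl member, Hb-Ha is further along than C8-Ha, and C8-Ha and O2-Hb are about equally far along at the transition state of the 1-amino-2-methylallyl member. The second member has C8-Ha at 1.66 Å and O2-Hb at 1.24 Å and Hb-Ha at 1.09 Å at the transition state of the 1-aminoprop-1-enyl member. There, at the transition state of the 1-aminoprop-1-enyl member, C8-Ha is less advanced than Hb-Ha, and at the transition state of the 1-aminoprop-1-enyl member, Hb-Ha is further along than O2-Hb. Across the pair, the transition state is central in both members, and the two members are about the same in the Hb-Ha distance, the mean share of their change in bond order that the three forming and breaking bonds have made and the synchronicity, all at the transition state.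

On the product side the diols differ as well: the reaction energy in electronic energy at B3LYP-D3/TZVP in the gas phase (between the molecules of the two sides, each as the data set optimised it on its own) for the 1-aminoprop-1-enyl member, -2.5 kcal/mol, is higher than that for the 1-amino-2-methylallyl member, -10.7 kcal/mol.

Which distance at the transition state goes with the barrier in this pair?

In this pair the lower barrier in electronic energy at B3LYP-D3/TZVP in the gas phase goes with the shorter C8-Ha distance at the transition state.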